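`C1CC1[C:2]#[N+:3][O-:7].COC[CH:9]=[CH2:4]`

The question is what barrier the calculation gives for the step below and where this step stands among the steps of its class. As drawn, a cyclopropyl ring sits on C2 of one reactant, and a methoxymethyl group sits on C9 of the other: `C1CC1[C:2]#[N+:3][O-:7].COC[CH:9]=[CH2:4]>>COC[C@H:9]1[O:7][N:3]=[C:2](C2CC2)[CH2:4]1`. As drawn, from left to right, this step is a 1,3-dipolar cycloaddition of a nitrile oxide to an alkene.

The nitrile oxide `[O-:7][N+:3]#[C:2]C1CC1` has C2 triple-bonded to N3, with the formal positive charge on N3 and the formal negative charge on O7. C2 bears no hydrogen. The alkene `[CH2:4]=[CH:9]COC` is allyl methyl ether. Its double bond joins C9 to C4. C4 is a methylene end with two hydrogens, and C9 carries one hydrogen and the methoxymethyl group, whose ether oxygen is attached through a methylene carbon.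

Two bonds form: C2-C4 joins the nitrile oxide carbon to the methylene end, and O7-C9 joins the nitrile oxide oxygen to the substituted alkene carbon. C2-N3 drops to a double bond, and C4-C9 drops to a single bond. O7-N3 is drawn as a single bond on both sides of the arrow. At the saddle point the reacting atoms C2, N3, O7, C9 and C4 form a ring of five atoms.

The product `COC[C@@H:9]1[CH2:4][C:2](C2CC2)=[N:3][O:7]1` holds a new five-membered ring and no formal charges: C2 now bears the cyclopropyl ring and a double bond to N3, C4 is a ring methylene, and C9 is a new stereocentre bearing O7, one hydrogen and the methoxymethyl group.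

Gas phase, electronic energies, barriers from the separated molecules; the geometries come from B3LYP-D3(BJ)/def2-SVP. This step's barrier is 14.9 kcal/mol at B3LYP/def2-SVP and 8.2 kcal/mol at B3LYP-D3(BJ)/def2-SVP: it moves by -6.7 kcal/mol. Its class, 1,453 steps computed alike, has a median of -7.7 kcal/mol for that change, with eight of ten from -9.1 kcal/mol to -6.3 kcal/mol: this step lies inside that span. A next step of this class computed alike: its barrier at B3LYP/def2-SVP plus the class's median, give or take 1.4 kcal/mol, is what to expect at B3LYP-D3(BJ)/def2-SVP: it held in eight of ten or more of these steps. For this step the sum is 7.2 kcal/mol and the barrier at B3LYP-D3(BJ)/def2-SVP 8.2 kcal/mol: 1.0 kcal/mol apart, within the allowance.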